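`COC(=O)[N:5]=[N+:6]=[N-:7].C[CH:1]=[CH2:9]>>COC(=O)[N:5]1[N:6]=[N:7][C@H:1](C)[CH2:9]1`

`COC(=O)[N:5]=[N+:6]=[N-:7].CC(=O)N(C)[CH:1]=[CH2:9]>>COC(=O)[N:5]1[N:6]=[N:7][C@H:1](N(C)C(C)=O)[CH2:9]1`

Taken from left to right as drawn, each of the two reactions is a 1,3-dipolar cycloaddition of an azide to an alkene.

Common to the methyl member and the acetyl(methyl)amino member is the azide on the left-hand side: an ester group on N5, and the chain N5, N6, N7 with a positive formal charge on N6 and a negative one on N7. Beside it stands an alkene, with C1 doubly bonded to C9 and C9 a methylene end. The right-hand side of each reaction holds one molecule, a five-membered ring of N5, N6, N7, C1 and C9, and it carries no formal charges. Two bonds form: N5-C9 and N7-C1. C1-C9 drops to a single bond, and N5-N6 drops to a single bond; the drawing parts no pair of bonded atoms.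

One group is changed. In the methyl member C1 carries a methyl group; in the acetyl(methyl)amino member it carries the acetyl(methyl)amino group, attached through its nitrogen. On the left-hand side this group stands on the alkene carbon C1, and on the right-hand side on the ring carbon C1, now bonded to N7. On either side, then, it sits directly on an atom whose bonds change, and next to C9.

Lower means more negative or less positive, and a lower member is named only where the two differ by more than 1.0 kcal/mol; a reaction energy is, for both members, the difference between the separate, relaxed molecules of the two sides, left-hand side subtracted from right-hand side; in the solvent model no structure is relaxed again: reactants and products stand as optimised in the gas phase; what is compared throughout is the electronic reaction energy at B3LYP-D3(BJ)/def2-SVP.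

In the gas phase the methyl member shows a reaction energy of -30.3 kcal/mol, the acetyl(methyl)amino member one of -24.9 kcal/mol: a difference of 5.4 kcal/mol, and the methyl member lies lower.

Taken in a conductor-like polarizable continuum model of toluene, the reaction energy is -31.8 kcal/mol in the methyl member's case and -26.3 kcal/mol in the acetyl(methyl)amino member's; the two differ by 5.5 kcal/mol, with the methyl member the lower.

Run the acetyl(methyl)amino member's reaction forwards and the methyl member's backwards, on paper: the energy of that exchange is the acetyl(methyl)amino member's reaction energy less the methyl member's.

Putting the conductor-like model of toluene in place of the gas phase shifts the methyl member's reaction energy by -1.5 kcal/mol and the acetyl(methyl)amino member's by -1.4 kcal/mol; the difference between the two changes by 0.1 kcal/mol, from +5.4 kcal/mol to +5.5 kcal/mol.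

From 758 reactions of this class 837 pairs were formed and counted: by size, reaction energies shift by 0.5 kcal/mol in the median and differences change by 0.3 kcal/mol; eight in ten differences change by no more than 0.7 kcal/mol; 574 pairs can be ranked in the gas phase, and in the conductor-like model of toluene the ranking is unchanged in 541, reversed in none and lost, as too close, in 33; the pairs counted for the class include this pair.

If a further pair from the class is to be judged, the difference in the gas phase is kept as the estimate in the conductor-like model of toluene, with 0.7 kcal/mol either way covering eight cases out of ten; in 541 of the 574 ranked pairs the lower member stays the same; a difference changes by 0.3 kcal/mol in the median, a reaction energy on its own shifts by 0.5 kcal/mol: more, though not twice as much; the counts compare one setting with the other and give no verdict on the continuum model.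

Held against that rule, this pair's difference changes by 0.1 kcal/mol, within the rule's 0.7 kcal/mol; the methyl member stays the lower member, in the gas phase and in the conductor-like model of toluene.

How often such an estimate holds was counted on some computed cases of the class; for further cases it may hold less often.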